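The methyl member: `[CH3:9][OH:7].C/[CH:8]=[N:5]/C>>[CH2:9]=[O:7].C[CH2:8][NH:5]C`

The 4-(methoxycarbonyl)phenyl member: `[CH3:9][OH:7].COC(=O)c1ccc(/[CH:8]=[N:5]/C)cc1>>[CH2:9]=[O:7].COC(=O)c1ccc([CH2:8][NH:5]C)cc1`

Taken from left to right as drawn, the one reaction is an uncatalysed transfer of two hydrogens from an alcohol to an imine and so is the other.

The single change between the two structures is the group on C8. The methyl member has a methyl group there; the 4-(methoxycarbonyl)phenyl member has a benzene ring with a methyl ester on it. On each left-hand side stand methanol, with C9 and O7, and an imine, with C8 and N5 joined by a double bond. On each right-hand side stand formaldehyde, with C9 and O7, and a secondary amine, with C8 and N5. The bonds that change are the same in both members. H9-C8 forms and H7-N5 forms: two bonds that the left-hand side lacks. H9-C9 breaks and O7-H7 breaks. C9-O7 rises to a double bond, and C8-N5 drops to a single bond. The changed group is bonded directly to C8 on both sides: an atom whose bonds change. N5 is the next atom along from C8, and the former H9 is bonded to C8 on the right-hand side only. In the 4-(methoxycarbonyl)phenyl member, one ring carbon is bonded to C8, and the ester group stands further off, on the ring carbon opposite that one. On neither side does the changed group share a molecule with C9 or O7.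

One definition serves both members: right-hand side less left-hand side, taken between the separate, relaxed molecules of the two sides; two reaction energies within 1.0 kcal/mol of each other are too close to call; otherwise the more negative one is named as the lower; the reaction energies compared are electronic ones, from the single level B3LYP-D3(BJ)/def2-SVP; the structures of reactants and products were optimised once, in the gas phase, and both media use them.

The methyl member's reaction energy in the gas phase amounts to 0.1 kcal/mol, the 4-(methoxycarbonyl)phenyl member's to 2.6 kcal/mol: a difference of 2.5 kcal/mol, and the methyl member lies lower.

For the reaction energy in a conductor-like polarizable continuum model of acetonitrile the calculation returns 1.4 kcal/mol for the methyl member and 3.1 kcal/mol for the 4-(methoxycarbonyl)phenyl member; the two differ by 1.7 kcal/mol, with the methyl member the lower.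

Subtracting the methyl member's reaction energy from the 4-(methoxycarbonyl)phenyl member's gives the energy of a formal exchange: the 4-(methoxycarbonyl)phenyl member's reaction forwards, the methyl member's backwards.

Putting the conductor-like model of acetonitrile in place of the gas phase shifts the methyl member's reaction energy by +1.3 kcal/mol and the 4-(methoxycarbonyl)phenyl member's by +0.5 kcal/mol; the difference reads +2.5 kcal/mol in the gas phase and +1.7 kcal/mol in the conductor-like model of acetonitrile and so changes by 0.8 kcal/mol.

The count for this class covers 133 pairs built from 123 reactions: this change of medium shifts a reaction energy by 0.6 kcal/mol and the difference within a pair by 0.5 kcal/mol, median sizes; in eight pairs out of ten the difference changes by at most 1.0 kcal/mol; for the 91 pairs that can be ranked in the gas phase, the ranking in the conductor-like model of acetonitrile is the same in 89, reversed in none and too close to call in 2; this pair is part of that count.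

For one more pair from the class, no correction is applied: the difference in the gas phase is taken over in the conductor-like model of acetonitrile, and eight times out of ten that misses by 1.0 kcal/mol or less; the lower member stays the lower in 89 of 91 pairs that can be ranked; for a single reaction energy the median shift is 0.6 kcal/mol, above the difference's 0.5 kcal/mol yet under two times that; whether the continuum model is right in itself, these counts do not say.

This pair's own difference changes by 0.8 kcal/mol between the two settings, within the rule's 1.0 kcal/mol; the methyl member stays the lower member, in the gas phase and in the conductor-like model of acetonitrile.

How often such an estimate holds was counted on some computed cases of the class; for further cases it may hold less often.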